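Start at the reactant end, with two separate molecules and every bond exactly as drawn. One is `[CH:7]#[N+:6][CH2-:9]`: C7 carries a hydrogen and a triple bond to N6, N6 bears the formal positive charge and is joined to C9, and C9 is a methylene end with the formal negative charge. The other is `C/[CH:4]=[CH:1]/CC#N`: C4 and C1 share a double bond, C4 carries a methyl group, and C1 carries a methylene group with a cyano group on it. Drawn as one step, the change is `[CH:7]#[N+:6][CH2-:9].C/[CH:4]=[CH:1]/CC#N>>C[C@@H:4]1[CH:7]=[N:6][CH2:9][C@H:1]1CC#N`. The step drawn here, read from left to right, is a 1,3-dipolar cycloaddition of a nitrile ylide to an alkene.

Trust nothing in that drawing unchecked, labels included. The product, `C[C@@H:4]1[CH:7]=[N:6][CH2:9][C@H:1]1CC#N`, holds a five-membered ring. Going round it, the atoms are C4, C7, N6, C9 and C1, and then C4 again. C4 still bears the methyl group there and C1 still bears the side chain with the cyano group, which takes no part in the drawn change. A double bond now joins C7 to N6, and the formal charges are gone. Two bonds form, C7-C4 and C9-C1. C4-C1 drops to a single bond.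

A drawing holds no energies and no distances. Those have to come from the calculation. For everything that comes now, unless something else is named, barriers are counted from the complex of the two partners and given in electronic energy, in the gas phase, at B3LYP-D3(BJ)/def2-SVP. Also, bond orders are Wiberg bond orders in the IAO basis.

How far apart are C7 and C4 on this path, and C9 and C1? Once 1% of the stretch of the path in which the bonds change lies behind, the electronic energy at B3LYP-D3(BJ)/def2-SVP in the gas phase has come to 5.8 kcal/mol above the complex of the two partners; C7-C4 measures 2.76 Å (bond order 0.06), C9-C1 measures 2.83 Å (0.05).

How high is the barrier on the way to C7-C4 and C9-C1? The calculation finds a 10.7 kcal/mol barrier above the complex of the two partners, in electronic energy at B3LYP-D3(BJ)/def2-SVP in the gas phase. A second check gives a 12.6 kcal/mol barrier above the complex of the two partners, in electronic energy at ωB97M-V/def2-TZVP//B3LYP-D3(BJ)/def2-SVP in the gas phase.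

Where does the transition state lie? The transition state is reached at 34% of the stretch of the path in which the bonds change.

How far have the bond changes come there? Judged by how far the bond changes have come at the transition state, 25% on average (under 40% early, over 60% late), the transition state is early; the per cent of the stretch says where it lies on the way, which is another measure.

What do C7-C4 and C9-C1 measure close to the end of that stretch? Once 97% of the stretch of the path in which the bonds change lies behind, the electronic energy at B3LYP-D3(BJ)/def2-SVP in the gas phase has come to 48.1 kcal/mol below the complex of the two partners; C7-C4 measures 1.66 Å (bond order 0.93), C9-C1 measures 1.79 Å (0.91). At 97% of that stretch the path is not yet at its end: the energy there lies 16.9 kcal/mol above the minimum at the product end of the path. The calculation gives a reaction energy that comes to -65.0 kcal/mol between the minima at the two ends of the path, in electronic energy at B3LYP-D3(BJ)/def2-SVP in the gas phase. With the geometries unchanged, a better level, ωB97M-V/def2-TZVP, gives this step a reaction energy of -72.4 kcal/mol.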